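The question is what the step `C[N-:1][N+:3]#[C:6]C(F)(F)F.CO[C:7]#[CH:4]>>CO[c:7]1[n:1](C)[n:3][c:6](C(F)(F)F)[cH:4]1` does to its bonds, and how far its barrier differs from one calculation to the next on a single set of geometries. Two bonds have to be made, C6-C4 and N1-C7, and no bond has to break as drawn. C6-N3 and C4-C7 are triple bonds in the reactants and ring bonds in the product. N3-N1 is a single bond in `C[N-:1][N+:3]#[C:6]C(F)(F)F` and a ring bond in `CO[c:7]1[cH:4][c:6](C(F)(F)F)[n:3][n:1]1C`. Reading `C[N-:1][N+:3]#[C:6]C(F)(F)F` from one end, the methyl group stands on N1, which carries the formal negative charge; N3 carries the formal positive charge; C6 bears the trifluoromethyl group. N1 and C6 are therefore the two ends of a chain of three atoms, with N3 in the middle. In `[CH:4]#[C:7]OC` the triple bond joins C7, which bears the methoxy group, to C4, which bears a hydrogen. The two ends of the chain meet the two ends of the triple bond: N1 goes to C7 and C6 goes to C4. At the saddle point of this step the reacting atoms form a ring of five atoms. The drawn product is a pyrazole ring of five atoms, running N1, N3, C6, C4, C7 and back to N1. Each atom keeps what it carried: the methyl group on N1, the trifluoromethyl group on C6, the hydrogen on C4 and the methoxy group on C7. The formal charges of `C[N-:1][N+:3]#[C:6]C(F)(F)F` are gone from the product as drawn, and N3 bears no substituent.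

Each number in a solvent rests on single points at the gas-phase geometries, in electronic energy at B3LYP-D3(BJ)/def2-SVP, and is set against the gas phase; the barrier is counted from the complex of the two partners; up to 0.5 kcal/mol counts as about the same. The calculation finds a barrier of 10.0 kcal/mol in the gas phase for this step. With the conductor-like model, acetonitrile raises the barrier by 0.4 kcal/mol; toluene raises it by 0.2 kcal/mol: both count as about the same as in the gas phase. With SMD, acetonitrile raises the barrier by 0.5 kcal/mol; toluene raises it by 0.4 kcal/mol: both count as about the same as in the gas phase. The conductor-like model and SMD lie within 0.5 kcal/mol of each other in the barrier, for each solvent. The charges are IAO charges. The labelled atoms are N1, N3 and C6 of the chain in `C[N-:1][N+:3]#[C:6]C(F)(F)F` and C7 and C4 of the triple bond in `[CH:4]#[C:7]OC`, and the bonds that change at them are the new bonds C6-C4 and N1-C7 and the existing bonds N3-N1, C6-N3 and C4-C7. The labelled atoms bear 0.16 e less charge, whatever its sign, at the transition state than at the reactant end of the path. Of every 100 steps computed alike whose labelled atoms bear over 0.10 e less charge, signs aside, at the transition state, acetonitrile in the conductor-like model lowers the barrier in 31, leaves it about the same in 36 and raises it in 33: this step is one of the 36 with about the same barrier; in SMD acetonitrile leaves this step's barrier about the same.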